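In `C1CC1[C:9]#[N+:5][O-:3]` the carbon C9 carries a cyclopropyl ring on one side and is triply bonded to N5 on the other; N5 bears the formal positive charge and its neighbour O3 the negative one. In `CS[CH:6]=[CH2:7]` the carbon C6 of the double bond holds a methylthio group, while C7 is an unsubstituted methylene end. The product `CS[C@H:6]1[O:3][N:5]=[C:9](C2CC2)[CH2:7]1` is a five-membered ring in which O3 is joined to the sulfur-bearing C6 and C9 to C7. Two bonds form, C9-C7 and O3-C6. The bond C9-N5 drops to a double bond, and C7-C6 drops to a single bond. At the transition state the reacting atoms form a ring of five atoms.

How high does this saddle point lie, and how far does the answer depend on the kind of energy in which the height is quoted? One convention has to be fixed at the outset: the level is ωB97M-V/def2-TZVP//B3LYP-D3(BJ)/def2-SVP in the gas phase and the energies are given in electronic energy, unless something else is named; a barrier is counted from the separated molecules. In the bare form the calculation gives a 10.6 kcal/mol barrier in electronic energy above the separated molecules at ωB97M-V/def2-TZVP//B3LYP-D3(BJ)/def2-SVP in the gas phase. What does the vibrational ground state contribute? With that term included, the same saddle point shows an 11.6 kcal/mol barrier in electronic energy with zero-point energy above the separated molecules at ωB97M-V/def2-TZVP//B3LYP-D3(BJ)/def2-SVP in the gas phase. The thermal terms come next, and going from electronic energy to enthalpy at B3LYP-D3(BJ)/def2-SVP in the gas phase moves the barrier, counted from the separated molecules, by 0.4 kcal/mol, which counts as about the same. The computed value for this kind is an 11.0 kcal/mol barrier in enthalpy above the separated molecules at ωB97M-V/def2-TZVP//B3LYP-D3(BJ)/def2-SVP in the gas phase. Then comes the step to the free energy, where two molecules are counted against one saddle point, and going from electronic energy to free energy (harmonic, 1 atm) at B3LYP-D3(BJ)/def2-SVP in the gas phase raises the barrier, counted from the separated molecules, by 13.5 kcal/mol. The saddle point then has a 24.0 kcal/mol barrier in free energy (harmonic, 1 atm) above the separated molecules at ωB97M-V/def2-TZVP//B3LYP-D3(BJ)/def2-SVP in the gas phase.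

Two choices remain within the free energy itself. The standard state of a free energy for dissolved species is a fixed concentration of one mole per litre for every species, in place of the fixed pressure used for a gas. With the harmonic treatment kept and this concentration adopted, the optimised structures yield a 22.2 kcal/mol barrier in free energy (harmonic, 1 M) above the separated molecules at ωB97M-V/def2-TZVP//B3LYP-D3(BJ)/def2-SVP in the gas phase. The other choice concerns the softest vibrations, which can be treated after Grimme. At the molar standard state this treatment leads to a 22.8 kcal/mol barrier in free energy (low modes after Grimme, 1 M) above the separated molecules at ωB97M-V/def2-TZVP//B3LYP-D3(BJ)/def2-SVP in the gas phase. At the pressure standard state the same treatment leaves a 24.7 kcal/mol barrier in free energy (low modes after Grimme, 1 atm) above the separated molecules at ωB97M-V/def2-TZVP//B3LYP-D3(BJ)/def2-SVP in the gas phase.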